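A: Start with what is drawn. The reactant `C/[C:3](N)=[CH:1]/[CH:9]=[C:8](/N)O` is an open chain of four reacting carbons, with C3 and C8 at its ends and C1 and C9 inside. C3 carries a methyl group and an amino group. C8 carries an amino group and a hydroxyl group.

B: And the product?

A: It is `C[C:3]1(N)[CH:1]=[CH:9][C:8]1(N)O`. C8-C3 forms, so a ring of four atoms closes. C3-C1 drops to a single bond, and C8-C9 drops to a single bond. C9-C1 rises to a double bond. Nothing breaks.

B: What would one say about the climb from the drawings alone?

A: The forecaster reasoned that closing a diene to a four-membered ring trades two conjugated double bonds for one. It reasoned that the amino and hydroxyl groups donate lone pairs into the diene, and that this stabilization would be lost once both ends become saturated. The forecaster concluded that the barrier should lie somewhat above that of an unsubstituted closure.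

B: And the place of the saddle point?

A: The forecaster thought the step to be strongly endothermic, so it expected a transition state like the product. The forecaster pictured a single pericyclic motion with one saddle point, so it expected no intermediate on the way.

B: Then let us walk along the path. Which conventions apply?

A: For the energies, barriers are counted from the minimum at the reactant end of the path; unless something else is named they are given in electronic energy, in the gas phase, at B3LYP-D3(BJ)/def2-SVP. For the bonds, the bond orders are of Wiberg's kind, in the IAO basis.

B: Take a point on the reactant side. Where do the two ends of the chain stand there?

A: The calculation gives this for the new bond: at 24% of the stretch of the path in which the bonds change the electronic energy at B3LYP-D3(BJ)/def2-SVP in the gas phase is 58.2 kcal/mol above the minimum at the reactant end of the path, with C8-C3 at 2.36 Å (bond order 0.24).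

B: Where does the top come?

A: According to the calculation, the transition state comes at 39% of the stretch of the path in which the bonds change. The climb comes out as a barrier of 60.2 kcal/mol in electronic energy above the minimum at the reactant end of the path at B3LYP-D3(BJ)/def2-SVP in the gas phase. On the same geometries the calculation gives a barrier of 56.7 kcal/mol in electronic energy above the minimum at the reactant end of the path at ωB97M-V/def2-TZVP//B3LYP-D3(BJ)/def2-SVP in the gas phase.

B: So, on the height?

A: On the height: the blind forecast of 40.0 kcal/mol for the barrier in electronic energy above the minimum at the reactant end of the path at B3LYP-D3(BJ)/def2-SVP in the gas phase came out 20.2 kcal/mol too low.

B: And how far along is the new bond around the top?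

A: By the calculated bond orders, C8-C3 is half changed at 46% of the stretch of the path in which the bonds change. On the position of the saddle point: the blind forecast that the transition state would be late does not hold: judged by how far the bond changes have come, the transition state is central.

B: Now look beyond the top, near the product end of the stretch. What do the ring bond and the energy look like there?

A: There the calculation finds that at 95% of the stretch of the path in which the bonds change the electronic energy at B3LYP-D3(BJ)/def2-SVP in the gas phase is 43.4 kcal/mol above the minimum at the reactant end of the path, with C8-C3 at 1.76 Å (bond order 0.80).

B: Does anything interrupt the way between the two ends?

A: On the shape of the path: the blind forecast that the path would run in one stage holds: the path runs in one stage.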